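Notes to self on the addition of a small dipole to a methyl cyclohexenone: a blind forecast, then the calculation. What the forecaster could see: the two drawn reactants, the drawn product, the list of bonds that change, and the method. What it could not see: any energy, any length, any bond order. The whole reaction is `[CH2:3]=[O+:9][O-:7].C[C:1]1=[CH:8]CCCC1=O>>C[C@@:1]12C(=O)CCC[C@@H:8]1[CH2:3][O:9][O:7]2`. For naming, partner A is `[CH2:3]=[O+:9][O-:7]`, which bears C3, O7 and O9, and partner B is `C[C:1]1=[CH:8]CCCC1=O`, which bears C1 and C8. Reading the drawings only: C3-C8 forms and O7-C1 forms, which closes a five-membered ring holding both oxygens, fused onto the six-membered ring of partner B. C1 bears the methyl group and is joined to the ketone carbon; C8 bears a hydrogen. The shape of the transition state is endo.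

Now the forecast, retold briefly. The forecaster reasoned that C8 would carry the biggest frontier coefficient of the alkene, so that the contact from C3 to C8 should be the main one. It expected C1 to be the harder place to reach, since C1 carries the methyl group and the ketone carbon. The forecaster thought that the terminal oxygen would close only once the carbon-carbon bond was on its way. From this it guessed a tighter carbon-carbon distance and a more open oxygen-carbon distance at the saddle point. On the energy side, the forecaster reasoned that dipoles of this type should react easily with plain alkenes, but that the conjugated ketone would deactivate this alkene. It also expected the placing of oxygen at the fully substituted carbon and the endo arrangement to add to the cost, and it guessed its free energy barrier from the complex on these grounds. With both forming bonds still long and both pi systems only partly disturbed, the forecaster expected an early transition state.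

On to the computed geometry. The optimised saddle point has C3-C8 at 2.34 Å at the transition state. The forecast of 2.15 Å for C3-C8 was 0.19 Å too short. The other new contact comes out as O7-C1 at 2.51 Å. For this second distance, the forecast of 2.45 Å for O7-C1 was 0.06 Å too short, which counts as a hit. For reference, the closed ring shows C3-C8 at 1.53 Å at the product end of the path and O7-C1 at 1.43 Å.

How far have the bonds come? A convention to fix here: the charges are IAO charges and the bond orders are of Wiberg's kind, in the IAO basis, at B3LYP-D3(BJ)/def2-SVP. In those terms, C3-C8 has made 21% of its change in bond order at the transition state, and O7-C1 has made 12% of its change in bond order. Averaged, the two forming bonds have made 16% of their change in bond order on average. The old pi bonds stand at a C3-O9 bond order of 1.41 and a C8-C1 bond order of 1.59. Where the saddle point lies on the path: the blind forecast that the transition state would be early holds: the saddle point is early. Also worth keeping: the path has a single stage, and along the path O7-C1 lags behind C3-C8.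

A look at the orbitals and the charge flow, for my own later use. In the calculation, the gap from the HOMO of partner B to the LUMO of partner A at B3LYP-D3(BJ)/def2-SVP, 4.1 eV, is smaller than the gap from the HOMO of partner A to the LUMO of partner B at B3LYP-D3(BJ)/def2-SVP, 5.3 eV. Alongside that, partner A has taken up 0.07 e of charge at the transition state.

Energies come now. Their convention: energies are given in free energy (harmonic, 1 atm) at ωB97M-V/def2-TZVP//B3LYP-D3(BJ)/def2-SVP in the gas phase, unless something else is named, and a barrier is counted from the complex of the two partners. Splitting the saddle point into its two bent pieces, the electronic distortion energy of partner A at B3LYP-D3(BJ)/def2-SVP in the gas phase, 4.2 kcal/mol, is larger than that of partner B, 2.7 kcal/mol. Against that cost stands an electronic interaction energy of -14.2 kcal/mol between the two distorted partners at the transition state at B3LYP-D3(BJ)/def2-SVP in the gas phase. The ring closure itself carries a -52.2 kcal/mol reaction energy in free energy (harmonic, 1 atm) between the minima at the two ends of the path at ωB97M-V/def2-TZVP//B3LYP-D3(BJ)/def2-SVP in the gas phase. Finally the climb out of the complex, checked across methods: keeping the structures of the saddle point and of the minima on both sides as B3LYP-D3(BJ)/def2-SVP gave them, the barrier in free energy (harmonic, 1 atm) above the complex of the two partners in the gas phase is 3.4 kcal/mol at B3LYP-D3(BJ)/def2-SVP, 4.2 kcal/mol at B3LYP-D3(BJ)/def2-TZVP, 5.2 kcal/mol at ωB97X-D/6-311+G(d,p), 5.8 kcal/mol at ωB97X-D/def2-TZVP and 4.5 kcal/mol at ωB97M-V/def2-TZVP. The blind forecast of 14.0 kcal/mol for the barrier in free energy (harmonic, 1 atm) above the complex of the two partners at ωB97M-V/def2-TZVP//B3LYP-D3(BJ)/def2-SVP in the gas phase was 9.5 kcal/mol too high.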